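`CO[C:5](=O)[C@:3]1(C)[CH:8]=[CH:7][CH:1]=[C:6]1C`

The case discussed here is a cyclopentadiene ring with three substituents. The ring carbon C3 carries a methyl group and the ester group, whose carbonyl carbon is C5, and within the five-membered ring it is bonded to C8 and to C6. Next to it, C6 carries another methyl group, whereas C8, its other neighbour, carries a hydrogen atom. The remaining ring atoms, C7 and C1, each carry hydrogen, and the ring as drawn holds two double bonds, one between C8 and C7, the other between C1 and C6.

The reaction as drawn is `CO[C:5](=O)[C@:3]1(C)[CH:8]=[CH:7][CH:1]=[C:6]1C>>CO[C:5](=O)[C@H:8]1[C:3](C)=[C:6](C)[CH:1]=[CH:7]1`. The step drawn here, read from left to right, is a [1,5]-sigmatropic shift of an acyl group around a cyclopentadiene ring.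

Comparing the two sides, C5 leaves C3 and ends up on C8, which in the product carries the ester group and its hydrogen atom, while C3 keeps its methyl group. On both sides C5 holds its carbonyl oxygen and its methoxy group, so the one bond of C5 that changes is its bond to the ring: C5-C3 breaks and C5-C8 forms. Within the ring, C3-C6 rises to a double bond and C7-C1 rises to a double bond. C8-C7 drops to a single bond and C1-C6 drops to a single bond.

Unless something else is named, an energy here is an electronic energy at B3LYP-D3(BJ)/def2-SVP in the gas phase, and a barrier is counted from the minimum at the reactant end of the path. For the changing bonds, by bond order is meant the Wiberg bond order in the IAO basis. Along the path the bonds change in one stage. For C5 and its two ring partners, C3 and C8, at 2% of the stretch of the path in which the bonds change the electronic energy at B3LYP-D3(BJ)/def2-SVP in the gas phase is 9.1 kcal/mol above the minimum at the reactant end of the path, with C5-C8 at 2.23 Å (bond order 0.06), C5-C3 at 1.56 Å (0.87).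

Where on the path does the transition state lie? The transition state lies at 47% of the stretch of the path in which the bonds change. How high does it stand above the reactant minimum? The calculation finds a 29.7 kcal/mol barrier in electronic energy above the minimum at the reactant end of the path at B3LYP-D3(BJ)/def2-SVP in the gas phase. Beside it stands a 31.8 kcal/mol barrier in electronic energy above the minimum at the reactant end of the path at ωB97M-V/def2-TZVP//B3LYP-D3(BJ)/def2-SVP in the gas phase. How far have the bond changes come there? Judged by how far the bond changes have come at the transition state, 50% on average (under 40% early, over 60% late), the transition state is central; the per cent of the stretch says where it lies on the way, which is another measure.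

Do C5-C3 and C5-C8 change together or one after the other? Along the path C5-C3 and C5-C8 change together. Taken bond by bond, C5-C3 is half changed at 46% of the stretch of the path in which the bonds change, and C5-C8 is half changed at 48% of that stretch. At the saddle point itself, C5-C3 and C5-C8 are about equally far along at the transition state.

Returning to C5, with C8 and C3 on either side of it, at 51% of the stretch of the path in which the bonds change the electronic energy at B3LYP-D3(BJ)/def2-SVP in the gas phase is 29.2 kcal/mol above the minimum at the reactant end of the path, with C5-C8 at 1.81 Å (bond order 0.53), C5-C3 at 1.89 Å (0.39). The point at 51% of that stretch is not the path's end: its energy stands 30.7 kcal/mol above the minimum at the product end of the path. The step as a whole comes out with a reaction energy of -1.5 kcal/mol in electronic energy between the minima at the two ends of the path at B3LYP-D3(BJ)/def2-SVP in the gas phase.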